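All the forecaster had were the drawn structures, the bonds that change, the level, the medium and the question; no number from the calculation reached it. A bench chemist looking at the same drawing starts from the same place. The step as drawn is `COc1cccc[n:1]1.C[C@:8]1(C(F)(F)F)[O:4][O:3]1>>COc1cccc[n+:1]1[O-:4].C[C:8](C(F)(F)F)=[O:3]`.

The step drawn here, read from left to right, is an oxidation of a pyridine at nitrogen to its N-oxide by a dioxirane.

Here partner A is `COc1cccc[n:1]1`, which bears N1, and partner B is `C[C:8]1(C(F)(F)F)[O:4][O:3]1`, which bears O3, O4 and C8. Partner A is a pyridine with a methoxy group on the ring carbon next to N1. In partner B, C8 carries a methyl group and a trifluoromethyl group, and it shares a three-membered ring with O3 and O4. Reading the two sides of the drawing, N1-O4 forms, O4-O3 breaks and O4-C8 breaks, while O3-C8 rises to a double bond.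

The forecaster pictured the lone pair on N1 attacking O4 along the weak O4-O3 bond. The forecaster argued that the trifluoromethyl group would make the peroxide oxygens more electrophilic. The methoxy group beside N1 was thought to blunt the attack to some degree. The forecaster judged that these two effects would still leave a real barrier to climb. The forecaster reasoned that a strongly exothermic step should have an early transition state. It expected the peroxide bond to be stretched but unbroken at that point, and it expected N1-O4 to stand some way from its final length.

Take the peroxide bond: the calculation has O4-O3 measuring 1.50 Å at the reactant end of the path, and then O4-O3 measuring 1.93 Å at the transition state. The forecast of 1.85 Å for O4-O3 is 0.08 Å shorter than the calculated value and counts as a hit.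

Now the nitrogen end, with N1-O4 measuring 1.81 Å. The forecast of 2.05 Å for N1-O4 is 0.24 Å longer than the calculated value. The finished N-oxide has N1-O4 measuring 1.29 Å at the product end of the path. The third bond in the ring goes from O4-C8 measuring 1.38 Å at the reactant end of the path to O4-C8 measuring 1.46 Å at the transition state.

A second gauge helps here: the charges are IAO charges and the bond orders are of Wiberg's kind, in the IAO basis, at B3LYP-D3(BJ)/def2-SVP. N1-O4 has covered 41% of the way to its product bond order at the transition state, and O4-O3 has covered 55% of the way to its product bond order. O4-C8 has covered 13% of the way to its product bond order, and the three forming and breaking bonds have made 36% of their change in bond order on average. As for where the transition state stands on the path, the blind forecast that the transition state would be early holds: the transition state is early.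

Charge moves between the molecules on the way there: partner A has given up 0.48 e of charge at the transition state, and partner B has taken up 0.48 e of charge at the transition state. The nitrogen carries -0.33 e on N1 at the reactant end of the path, then -0.09 e on N1 at the transition state. The oxygen that stays on C8 carries -0.22 e on O3 at the reactant end of the path, then -0.46 e on O3 at the transition state. The orbitals give the direction of that flow a plain frame: the gap from the HOMO of partner A to the LUMO of partner B at B3LYP-D3(BJ)/def2-SVP, 5.0 eV, is smaller than the gap from the HOMO of partner B to the LUMO of partner A at B3LYP-D3(BJ)/def2-SVP, 7.5 eV.

That leaves the energy, and unless something else is named, an energy here is an electronic energy at ωB97M-V/def2-TZVP on geometries from B3LYP-D3(BJ)/def2-SVP in the gas phase and a barrier is counted from the separated molecules. The electronic distortion energy of partner A at B3LYP-D3(BJ)/def2-SVP in the gas phase, 3.9 kcal/mol, is smaller than that of partner B, 30.0 kcal/mol. Paid back against that cost is an electronic interaction energy of -29.7 kcal/mol between the two distorted partners at the transition state at B3LYP-D3(BJ)/def2-SVP in the gas phase. The step as a whole has a reaction energy that comes to -18.4 kcal/mol in electronic energy between the separate, relaxed molecules of the two sides at ωB97M-V/def2-TZVP//B3LYP-D3(BJ)/def2-SVP in the gas phase. The calculation also offers a barrier that comes to 4.3 kcal/mol in electronic energy above the separated molecules at B3LYP-D3(BJ)/def2-SVP in the gas phase. Next comes a barrier that comes to 17.4 kcal/mol in electronic energy above the separated molecules at ωB97M-V/def2-TZVP//B3LYP-D3(BJ)/def2-SVP in the gas phase. The blind forecast of 11.0 kcal/mol for the barrier in electronic energy above the separated molecules at ωB97M-V/def2-TZVP//B3LYP-D3(BJ)/def2-SVP in the gas phase lies 6.4 kcal/mol under the calculated value.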